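`C[C:4](O)=[O:8].O[C:1]#[C:6]O`

Four atoms make the ring in which everything changes at the saddle point: C4, O8, C6 and C1. I start there. C4 and O8 are the carbonyl carbon and the carbonyl oxygen of `C[C:4](O)=[O:8]`. C1 and C6 are the two carbons of the triple bond in `O[C:1]#[C:6]O`, each carrying a hydroxyl group. The product is `C[C:4]1(O)[O:8][C:6](O)=[C:1]1O`.

I go through the bonds one at a time. C4-C1 forms. O8-C6 forms. C4-O8 drops to a single bond, as the drawing of the product shows. C6-C1 is drawn triple in the alkyne and double in the product. Two new bonds, two old ones of reduced order, and the four atoms end up joined around. C4 keeps its methyl group and its hydroxyl group. That settles what happens.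

Now the height. I need a convention before any number, and it is this: energies are given in electronic energy at B3LYP-D3(BJ)/def2-SVP in the gas phase, unless something else is named, and a barrier is counted from the separated molecules. The saddle point and the minima on both sides were optimised at that level, and the other levels are single points on those structures. What do I want to know? How high is the barrier at the geometry's own level? What does each of the other levels make of it? How does the number move when the dispersion term is taken away, and how when the level is changed altogether?

I take the geometry's own level as my start, where the calculation gives a barrier of 37.0 kcal/mol in electronic energy above the separated molecules at B3LYP-D3(BJ)/def2-SVP in the gas phase. Next I strip the dispersion term and keep everything else, and the calculation gives a barrier of 42.2 kcal/mol in electronic energy above the separated molecules at B3LYP/def2-SVP//B3LYP-D3(BJ)/def2-SVP in the gas phase. Then I change level, and the calculation gives a barrier of 43.4 kcal/mol in electronic energy above the separated molecules at M06-2X/def2-TZVP//B3LYP-D3(BJ)/def2-SVP in the gas phase. One level is left, and for it the calculation gives a barrier of 39.0 kcal/mol in electronic energy above the separated molecules at ωB97M-V/def2-TZVP//B3LYP-D3(BJ)/def2-SVP in the gas phase.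

Four barriers for one saddle point. Now I set each against my start, in the same order. For the dispersion term the calculation finds that at B3LYP-D3(BJ)/def2-SVP, in electronic energy, the D3(BJ) dispersion term lowers the barrier, counted from the separated molecules, by 5.2 kcal/mol. For the next level it finds that going from B3LYP-D3(BJ)/def2-SVP to M06-2X/def2-TZVP//B3LYP-D3(BJ)/def2-SVP, in electronic energy in the gas phase, raises the barrier, counted from the separated molecules, by 6.3 kcal/mol. For the remaining level it finds that going from B3LYP-D3(BJ)/def2-SVP to ωB97M-V/def2-TZVP//B3LYP-D3(BJ)/def2-SVP, in electronic energy in the gas phase, raises the barrier, counted from the separated molecules, by 2.0 kcal/mol.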